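Notes to self on one step, structures first: `C/[CH:5]=[S+:4]/[O-:3].C[C:9]#[C:1]c1ccoc1>>C[C@H:5]1[S:4][O:3][C:1](c2ccoc2)=[C:9]1C`.

On seeing these structures the forecaster thought of C5 as the more nucleophilic end of the dipole, probably mistakenly, since in a sulfine that end is usually the oxygen. The step drawn here, read from left to right, is a 1,3-dipolar cycloaddition of a sulfine (a thiocarbonyl oxide) to an alkyne. To keep the atoms straight: partner A is `C/[CH:5]=[S+:4]/[O-:3]`, which bears O3, S4 and C5, and partner B is `C[C:9]#[C:1]c1ccoc1`, which bears C1 and C9.

Reading the drawing slowly. In partner A, C5 carries a methyl group and a hydrogen and is double-bonded to S4, and S4 carries O3, with a formal plus on sulfur and a formal minus on oxygen. In partner B, C1 and C9 are joined by a triple bond, C9 carries a methyl group and C1 carries the furan ring. On the right of the arrow, C5-C9 and O3-C1 are new bonds. They close a five-membered ring of C5, S4, O3, C1 and C9. C5-S4 drops to a single bond, C1 and C9 are drawn with a double bond between them, and the formal charges are gone. The methyl group on C5 and the furan ring on C1 both stay where they were.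

Now the rest of the reasoning from the structures. The forecaster reasoned that C1 could best carry partial positive charge through conjugation with the furan ring. The forecaster thought the methyl group on C9 would push electron density toward C1 as well. The forecaster expected the carbon-oxygen bond to stay quite long, with charge delayed onto C1 and spread into the ring. The forecaster pictured both new bonds as still far from their final lengths at the transition state. For the height of the barrier, the forecaster argued that alkynes should be poorer partners than alkenes because the forming ring would have to bend the linear unit. The forecaster judged the sulfine to be a fairly stable dipole. The forecaster also expected the lost translational and rotational freedom of two molecules to add a penalty to the free energy barrier. The forecaster thought that a moderately exergonic ring closure would put the transition state midway along the path.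

Now the calculation, geometry to begin with. The path runs in one stage. The saddle point carries a single imaginary frequency of 389i cm-1. For the new carbon-carbon bond the optimised structure has C5-C9 at 2.17 Å at the transition state. The forecast of 2.15 Å for C5-C9 came out 0.02 Å too short, which counts as a hit. For scale, there is C5-C9 at 1.52 Å at the product end of the path. The new carbon-oxygen bond comes in with O3-C1 at 2.29 Å at the transition state. The forecast of 2.35 Å for O3-C1 came out 0.06 Å too long, which counts as a hit. Its reference point is O3-C1 at 1.37 Å at the product end of the path.

Lengths alone leave open how far the electrons have moved, so bond orders are next. The bond orders are of Wiberg's kind, in the IAO basis and the charges are IAO charges, at B3LYP-D3(BJ)/def2-SVP. The two new bonds show a C5-C9 bond order of 0.38 at the transition state and an O3-C1 bond order of 0.24. The bonds of the old framework show a C5-S4 bond order of 1.31, a C9-C1 bond order of 2.34 and an S4-O3 bond order of 1.16. Put as progress, C5-C9 has made 38% of its change in bond order, and O3-C1 has made 23% of its change in bond order. On average the two forming bonds stand at 30% of their change in bond order. The computed structure has a synchronicity of 0.76 at the transition state. On where the saddle point sits along the path, the blind forecast that the transition state would be central does not hold: the transition state is early.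

What does the motion across the saddle look like? C5-C9 makes up 72% of the stretching of the two forming bonds in the imaginary mode, and O3-C1 makes up 28% of the stretching of the two forming bonds in the imaginary mode.

Which way does charge go between the partners? Partner B has given up 0.07 e of charge at the transition state, and partner A has taken up 0.07 e of charge at the transition state. The separate partners have these frontier orbitals: for the sulfine, the HOMO of partner A at -6.7 eV at B3LYP-D3(BJ)/def2-SVP and the LUMO of partner A at -2.0 eV at B3LYP-D3(BJ)/def2-SVP. For the alkyne, the values are the HOMO of partner B at -6.1 eV at B3LYP-D3(BJ)/def2-SVP and the LUMO of partner B at -0.3 eV at B3LYP-D3(BJ)/def2-SVP. The gap from the HOMO of partner A to the LUMO of partner B at B3LYP-D3(BJ)/def2-SVP, 6.4 eV, is larger than the gap from the HOMO of partner B to the LUMO of partner A at B3LYP-D3(BJ)/def2-SVP, 4.1 eV.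

Energies last. Energies are given in free energy (harmonic, 1 M) at ωB97M-V/def2-TZVP//B3LYP-D3(BJ)/def2-SVP in the gas phase, unless something else is named, and a barrier is counted from the separated molecules. Reshaping the partners is the opening cost: the electronic distortion energy of partner B at B3LYP-D3(BJ)/def2-SVP in the gas phase, 13.9 kcal/mol, is larger than that of partner A, 12.2 kcal/mol. Set against that stands an electronic interaction energy of -13.2 kcal/mol between the two distorted partners at the transition state at B3LYP-D3(BJ)/def2-SVP in the gas phase. For the step as a whole the calculation has a reaction energy of -33.1 kcal/mol in free energy (harmonic, 1 M) between the separate, relaxed molecules of the two sides at ωB97M-V/def2-TZVP//B3LYP-D3(BJ)/def2-SVP in the gas phase. The climb in the simplest terms is a barrier in electronic energy above the separated molecules at B3LYP-D3(BJ)/def2-SVP in the gas phase that comes to 12.8 kcal/mol. The height this page was heading for is a barrier in free energy (harmonic, 1 M) above the separated molecules at ωB97M-V/def2-TZVP//B3LYP-D3(BJ)/def2-SVP in the gas phase that comes to 35.6 kcal/mol. The blind forecast of 28.0 kcal/mol for the barrier in free energy (harmonic, 1 M) above the separated molecules at ωB97M-V/def2-TZVP//B3LYP-D3(BJ)/def2-SVP in the gas phase came out 7.6 kcal/mol too low.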